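Read as drawn, `C[n:9]1[n:4][n:7][c:2](-c2ccccc2-c2cccc(F)c2)[n:8]1` is a five-membered ring of four nitrogen atoms and one carbon atom. A methyl group sits on N9, and C2 bears an aryl ring whose adjacent ring carbon carries a second aryl ring with a fluorine atom. Within the ring, N9 is bonded to N4 and N8, N7 to N4 and C2, and C2 to N8.

The reaction as drawn is `C[n:9]1[n:4][n:7][c:2](-c2ccccc2-c2cccc(F)c2)[n:8]1>>C[N-:9][N+:8]#[C:2]c1ccccc1-c1cccc(F)c1.[N:4]#[N:7]`. As drawn, from left to right, this step is a loss of dinitrogen from a 2,5-disubstituted tetrazole to a nitrile imine. The labels show which bonds go: C2-N7 and N9-N4 break. N4 and N7 leave as `N#N`, while N9, N8 and C2 remain in `C[N-:9][N+:8]#[C:2]c1ccccc1-c1cccc(F)c1`, which keeps the methyl group on N9 and the two aryl rings on C2. The drawing puts a formal negative charge on N9 and a formal positive charge on N8.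

From the structures one would expect the ring to be costly to break, since it would have to give up its delocalized stabilization before the new triple bonds could form. The forecaster reasoned that neither the aryl group on C2 nor the methyl group on N9 could lower that intrinsic cost substantially. It argued that the departure of dinitrogen should ease the energy balance. The forecaster judged that the step should still be uphill in electronic energy, because a nitrile imine would lie at much higher energy than the closed ring.

Barriers are counted from the reactant at its lowest located minimum; unless something else is named they are given in electronic energy, in the gas phase, at ωB97M-V/def2-TZVP//B3LYP-D3(BJ)/def2-SVP. The calculation finds a 50.5 kcal/mol barrier in electronic energy above the reactant at its lowest located minimum at ωB97M-V/def2-TZVP//B3LYP-D3(BJ)/def2-SVP in the gas phase. The blind forecast of 40.0 kcal/mol for the barrier in electronic energy above the reactant at its lowest located minimum at ωB97M-V/def2-TZVP//B3LYP-D3(BJ)/def2-SVP in the gas phase lies 10.5 kcal/mol under the calculated value.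

Another starting point yields a 50.5 kcal/mol barrier in electronic energy above the minimum at the reactant end of the path at ωB97M-V/def2-TZVP//B3LYP-D3(BJ)/def2-SVP in the gas phase.

The choice of functional and basis set comes next. Keeping the structures of the saddle point and of the minima on both sides as B3LYP-D3(BJ)/def2-SVP gave them, the barrier in electronic energy above the reactant at its lowest located minimum in the gas phase is 41.9 kcal/mol at B3LYP-D3(BJ)/def2-SVP, 50.9 kcal/mol at M06-2X/6-31G(d), 50.7 kcal/mol at PBE0-D3(BJ)/def2-SVP, 53.6 kcal/mol at ωB97X-D/def2-SVP and 50.5 kcal/mol at ωB97M-V/def2-TZVP. Each of these can also be set against the level of the geometry. Going from B3LYP-D3(BJ)/def2-SVP to M06-2X/6-31G(d)//B3LYP-D3(BJ)/def2-SVP, in electronic energy in the gas phase, raises the barrier, counted from the reactant at its lowest located minimum, by 9.0 kcal/mol. Likewise, going from B3LYP-D3(BJ)/def2-SVP to PBE0-D3(BJ)/def2-SVP//B3LYP-D3(BJ)/def2-SVP, in electronic energy in the gas phase, raises the barrier, counted from the reactant at its lowest located minimum, by 8.8 kcal/mol. Finally, going from B3LYP-D3(BJ)/def2-SVP to ωB97X-D/def2-SVP//B3LYP-D3(BJ)/def2-SVP, in electronic energy in the gas phase, raises the barrier, counted from the reactant at its lowest located minimum, by 11.7 kcal/mol.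

The path closes with a reaction energy in electronic energy between the minima at the two ends of the path at B3LYP-D3(BJ)/def2-SVP in the gas phase that comes to 20.9 kcal/mol. Its endpoints also carry a reaction energy in electronic energy between the minima at the two ends of the path at ωB97M-V/def2-TZVP//B3LYP-D3(BJ)/def2-SVP in the gas phase that comes to 24.0 kcal/mol. The calculation also reports a reaction energy in electronic energy between the separate, relaxed molecules of the two sides at ωB97M-V/def2-TZVP//B3LYP-D3(BJ)/def2-SVP in the gas phase that comes to 25.9 kcal/mol. The blind forecast of 22.0 kcal/mol for the reaction energy in electronic energy between the separate, relaxed molecules of the two sides at ωB97M-V/def2-TZVP//B3LYP-D3(BJ)/def2-SVP in the gas phase lies 3.9 kcal/mol under the calculated value.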